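`C[Si](C)(C)Oc1ccc(-[c:8]2[n:1][s:6][c:2](=O)[o:4]2)cc1`

Which bonds have to be made and which broken among C8, N1, S6, C2 and O4 in `C[Si](C)(C)Oc1ccc(-[c:8]2[n:1][s:6][c:2](=O)[o:4]2)cc1>>C[Si](C)(C)Oc1ccc([C:8]#[N+:1][S-:6])cc1.O=[C:2]=[O:4]`?

The step drawn here, read from left to right, is a loss of carbon dioxide from a 1,3,4-oxathiazol-2-one to a nitrile sulfide.

What is the starting molecule? The reactant `C[Si](C)(C)Oc1ccc(-c2nsc(=O)o2)cc1` is a benzene ring with two groups para to each other. One group is a trimethylsilyl group, held to the benzene ring through an oxygen atom. The other is a heterocycle with five ring atoms.

How are the atoms of that heterocycle joined? Going round it, the atoms run C8, N1, S6, C2, O4, and O4 is bonded back to C8.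

What sits at these atoms beyond the ring bonds? C8 carries the benzene ring. C2 carries an exocyclic carbonyl oxygen. N1, S6 and O4 carry nothing else, and no hydrogen stands on any of the five.

Which bonds change? C8-O4 breaks. S6-C2 breaks. These two bonds are lost from the ring, and no bond forms between atoms that were apart in the reactant. C2-O4 rises to a double bond. C8-N1 is a ring bond in the reactant and a triple bond in the product. The nitrogen-sulfur bond stands on both sides of the arrow, and the silyl ether end of the molecule is drawn the same on both sides.

What comes apart? The ring opens into two molecules. In `C[Si](C)(C)Oc1ccc([C:8]#[N+:1][S-:6])cc1`, C8 bears the benzene ring and the triple bond, N1 bears a formal positive charge, and S6 is a terminal atom with a formal negative charge. In `O=[C:2]=[O:4]`, C2 bears two double bonds to oxygen, one of them to O4.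

Both barriers count from the reactant at its lowest located minimum, at B3LYP-D3(BJ)/def2-SVP, with geometries and harmonic frequencies of that level, as an ideal gas at 298.15 K and 1 atm; in this class one molecule passes through the saddle point. A Gibbs free energy of activation adds to the electronic barrier the changes in zero-point energy, thermal enthalpy and, times minus the temperature, entropy. In electronic energy 33.0 kcal/mol, in free energy 29.3 kcal/mol: this reaction's correction comes to -3.7 kcal/mol. One molecule keeps its translation and nearly all its rotation: the entropy term alone comes to -2.1 kcal/mol. Four in five of 197 counted reactions of the class show a correction from -4.0 kcal/mol to -2.9 kcal/mol, median -3.4 kcal/mol; here it lies inside that range. What to try on a further reaction of the class: take off 3.4 kcal/mol, allow a margin of 0.6 kcal/mol; at least four cases in five stayed inside that. For this reaction the median correction gives 29.6 kcal/mol, the computed barrier 29.3 kcal/mol: a gap of 0.3 kcal/mol, inside the margin.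

How often such an estimate holds was counted on some computed cases of the class; for further cases it may hold less often.

On the same geometries the more reliable ωB97M-V/def2-TZVP gives this step an electronic barrier of 40.3 kcal/mol.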